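At the reactant end of the path there are two separate molecules with no new bond between them, and the change to be followed is this one: `COC(=O)C[C:3]#[N+:2][S-:6].COC(=O)[CH:5]=[CH2:4]>>COC(=O)C[C:3]1=[N:2][S:6][C@@H:5](C(=O)OC)[CH2:4]1`.

The step drawn here, read from left to right, is a 1,3-dipolar cycloaddition of a nitrile sulfide to an alkene.

Before trusting any account of that change, read what the drawing commits us to. The left partner is a chain: an ester group, a methylene carbon, then C3, triple-bonded to N2, which carries the formal positive charge and is joined to S6, which carries the formal negative charge. The right partner is an alkene: C4 is its methylene end, and C5 bears the second ester group. On the other side of the arrow, C3 is bonded to C4 and S6 is bonded to C5. C3-N2 is drawn triple on the left and double on the right, and C4-C5 drops to a single bond. So two bonds form between the partners. The product as drawn holds a five-membered ring.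

That much the structures settle. They leave open what a careful reader has to ask next. Where on the path does the transition state lie? How high is it? Do C3-C4 and S6-C5 change together, or one after the other? In how many stages does the path run?

Numbers need a stated basis, so that comes ahead of them. What follows is electronic energy at B3LYP-D3(BJ)/def2-SVP in the gas phase wherever nothing else is named, with each barrier counted from the complex of the two partners. By bond order is meant the Wiberg bond order in the IAO basis, by charge the IAO charge.

The test begins with the pairs of atoms that are to be joined, C3 with C4 and S6 with C5, and with the energy at which they stand. 2% into the stretch of the path in which the bonds change, the electronic energy at B3LYP-D3(BJ)/def2-SVP in the gas phase stands at 5.3 kcal/mol above the complex of the two partners; C3-C4 is 2.66 Å long (bond order 0.06), S6-C5 is 3.03 Å long (0.06).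

Now the location of the top of the climb. The transition state comes at 30% of the stretch of the path in which the bonds change. And how is that place to be graded? Judged by how far the bond changes have come, the transition state is early. A claim like that has to be checked against the structure there, so the same two pairs of atoms come up for inspection again. 30% into the stretch of the path in which the bonds change, the electronic energy at B3LYP-D3(BJ)/def2-SVP in the gas phase stands at 9.3 kcal/mol above the complex of the two partners; C3-C4 is 2.21 Å long (bond order 0.29), S6-C5 is 2.83 Å long (0.20).

The point at 30% of that stretch is not the path's end: its energy stands 45.0 kcal/mol above the minimum at the product end of the path. The step has a reaction energy in electronic energy between the minima at the two ends of the path at B3LYP-D3(BJ)/def2-SVP in the gas phase that comes to -35.7 kcal/mol.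

What does the climb cost when it is counted as a barrier, and does the figure depend on the method? The calculation arrives at a barrier in electronic energy above the complex of the two partners at B3LYP-D3(BJ)/def2-SVP in the gas phase that comes to 9.3 kcal/mol. Beside it stands a barrier in electronic energy above the complex of the two partners at ωB97M-V/def2-TZVP//B3LYP-D3(BJ)/def2-SVP in the gas phase that comes to 12.6 kcal/mol.

A single point on the path cannot say how the two new bonds relate over the whole stretch, so the question of their order needs its own answer. C3-C4 reaches half of its change at 42% of the stretch of the path in which the bonds change, and S6-C5 reaches half of its change at 53% of that stretch.

Is there any stopping place along the way? The path runs in one stage. For steps of this kind the more reliable ωB97M-V/def2-TZVP puts the reaction energy about 10 kcal/mol lower than B3LYP-D3(BJ)/def2-SVP does, which would make it about -46 kcal/mol for this step.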